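`C[B:8](C)[CH2:4]/[CH:9]=[CH:2]/Cl`

B8-C2 has to be made and B8-C4 has to be broken in `C[B:8](C)[CH2:4]/[CH:9]=[CH:2]/Cl>>C[B:8](C)[C@H:2](Cl)[CH:9]=[CH2:4]`. As drawn, from left to right, this step is a 1,3-borotropic shift of an allylboron compound.

The reactant is a small open chain of three carbons with boron at one end and chlorine at the other. B8 is a three-coordinate boron that carries two methyl groups and the chain. Its bond to the chain runs to C4, a methylene carbon. C4 is joined by a single bond to C9, and C9 by a double bond to C2. C9 bears one hydrogen. C2 bears one hydrogen and the chlorine. The double bond is drawn trans, with C4 and the chlorine on opposite sides of it. The molecule has no ring and no formal charge, and there is no second reactant: boron stays within the one molecule, and the product is an isomer of the reactant. The two methyl groups stay on B8 and the carbon-chlorine bond stays intact, so neither is among the bonds that change.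

Boron leaves C4 and takes up C2, at the other end of the three-carbon chain. C4-C9 rises to a double bond, and C9-C2 drops to a single bond. What is new in the product is the bond from boron to C2 and a terminal methylene end at C4. C2 now bears boron, chlorine, hydrogen and C9, four different groups, and is drawn as a stereocentre of one definite hand.

Barriers from the reactant at its lowest located minimum, in electronic energy, in the gas phase, on geometries optimised at B3LYP-D3(BJ)/def2-SVP. +2.0 kcal/mol: by so much this step's barrier moves from B3LYP-D3(BJ)/def2-SVP, 16.6 kcal/mol, to B3LYP-D3(BJ)/def2-TZVP, 18.6 kcal/mol. Eight of ten of the 131 steps of its class computed alike show a move between +1.6 kcal/mol and +3.0 kcal/mol, with a median of +2.1 kcal/mol: this step lies inside that span. The barrier at B3LYP-D3(BJ)/def2-SVP with the class's median added came within 0.9 kcal/mol of the barrier at B3LYP-D3(BJ)/def2-TZVP in eight of ten or more of these steps: allow for as much on a next step of the class. For this step the sum is 18.7 kcal/mol and the barrier at B3LYP-D3(BJ)/def2-TZVP 18.6 kcal/mol: 0.1 kcal/mol apart, within the allowance; with nothing added the two barriers lie 2.0 kcal/mol apart; this step is itself among the 131 steps counted.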